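`C=C/[CH:6]=[CH:3]\[CH:2]=[CH:5]/[CH2:4]Cc1ccccc1>>C=C[CH2:6]/[CH:3]=[CH:2]\[CH:5]=[CH:4]\Cc1ccccc1`

`C=C/[CH:6]=[CH:3]\[CH:2]=[CH:5]/[CH2:4]C1CCC1>>C=C[CH2:6]/[CH:3]=[CH:2]\[CH:5]=[CH:4]\C1CCC1`

Taken from left to right as drawn, each of the two reactions is a [1,5]-sigmatropic hydrogen shift.

Both the benzyl member and the cyclobutyl member are built on one open chain of seven carbons, with the labelled stretch running C4, C5, C2, C3, C6 and a vinyl group on C6. The left-hand side of each reaction is a triene: the vinyl double bond, then C6 doubly bonded to C3, then C2 doubly bonded to C5, with C4 a saturated carbon that holds H4. The right-hand side has C6 as the saturated carbon, standing between the vinyl group and a diene that runs C3, C2, C5, C4. For both members the bonds change in the same way. The H4-C6 bond forms and the H4-C4 bond breaks. C4-C5 rises to a double bond, and C2-C3 rises to a double bond. C5-C2 drops to a single bond, and C3-C6 drops to a single bond. The one group changed is the substituent on C4, an atom whose bonds change, and it is bonded there on both sides. In the benzyl member it is a benzyl group, whose phenyl ring is joined to C4 through a methylene carbon. In the cyclobutyl member it is a cyclobutyl group, a four-membered ring with one of its own carbons bonded to C4.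

What is compared throughout is the reaction energy at B3LYP-D3(BJ)/def2-SVP in the gas phase; neither kind of energy has structures of its own: structures and harmonic frequencies are those of B3LYP-D3(BJ)/def2-SVP; which member has the lower, that is the more negative, reaction energy is said only for differences above 1.0 kcal/mol; both reaction energies are defined alike: the difference between the reactant and the product, each at its lowest located minimum, with the left-hand side subtracted; the conditions behind a free energy are an ideal gas at 1 atm for each molecule, and 298.15 K.

Taken in electronic energy, the reaction energy is 6.8 kcal/mol in the benzyl member's case and 4.9 kcal/mol in the cyclobutyl member's; the two differ by 1.9 kcal/mol, with the cyclobutyl member the lower.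

The benzyl member's reaction energy in free energy amounts to 4.7 kcal/mol, the cyclobutyl member's to 4.0 kcal/mol: too close to call, the difference being 0.7 kcal/mol.

The difference, the cyclobutyl member's reaction energy less the benzyl member's, is what a formal exchange would cost or give: the cyclobutyl member's reaction forwards together with the benzyl member's backwards.

The shifts from electronic energy to free energy are -2.1 kcal/mol (the benzyl member) and -0.9 kcal/mol (the cyclobutyl member); the difference reads -1.9 kcal/mol in electronic energy and -0.7 kcal/mol in free energy and so changes by 1.2 kcal/mol.

For this class the count runs over 206 pairs, which draw on 137 reactions: signs aside, the median is 0.4 kcal/mol for a reaction energy's shift and 0.4 kcal/mol for a difference's change, and 0.8 kcal/mol bounds the change in eight pairs out of ten; a lower member is named in electronic energy in 120 pairs; in free energy that member stays lower in 101, gives way in none, and the call is too close in 19; this pair was itself counted for the class.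

In the case of one more pair from this class, estimate the difference in free energy by the one in electronic energy; eight times out of ten the two lie within 0.8 kcal/mol; of the 120 ranked pairs the ranking survives in 101; here the difference is no steadier than a single reaction energy, whose median shift is 0.4 kcal/mol against 0.4 kcal/mol; what is measured is the change of the kind of energy, not the error of the harmonic treatment.

Held against that rule, this pair's difference changes by 1.2 kcal/mol, outside the rule's 0.8 kcal/mol; the ranking that can be given in electronic energy, with the cyclobutyl member lower, is too close to call in free energy.

How often such an estimate holds was counted on some computed cases of the class; for further cases it may hold less often.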